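`CCC[C:8]#[N+:2][S-:7].O=C[CH:3]=[CH2:4]`

Both reactions start from the same molecule, `CCC[C:8]#[N+:2][S-:7]`, with a propyl chain on C8 and the atoms C8, N2 and S7 in a row at its reacting end. Both bring it to a vinyl group, whose two carbons are C3 and C4. In both, two new bonds form, C8-C3 and S7-C4. C3-C4 drops to a single bond, and C8-N2, drawn triple in the reactant, is drawn double in the product. Each product is a five-membered ring that holds one nitrogen and one sulfur.

One thing differs: the group on C3, a formyl group in `[CH2:4]=[CH:3]C=O` and a 2-furyl group in `[CH2:4]=[CH:3]c1ccco1`. It stands on an atom that gains a bond, C3 being one end of C8-C3, and next to C4, the methylene end, where S7-C4 closes the ring. How far does this one exchange move the barrier? Which of the two new bonds shows the exchange at the transition state, the one that reaches C3 or the one at C4? And does the energy of the whole step move with the barrier?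

Energies are given in electronic energy at ωB97M-V/def2-TZVP//B3LYP-D3(BJ)/def2-SVP in the gas phase, unless something else is named, and a barrier is counted from the separated molecules. Going from the formyl member to the 2-furyl member raises the barrier in electronic energy above the separated molecules at ωB97M-V/def2-TZVP//B3LYP-D3(BJ)/def2-SVP in the gas phase by 5.7 kcal/mol, from 1.5 kcal/mol to 7.2 kcal/mol.

Now the two transition states, bond by bond. The group stands on C3. The bond to look at is C8-C3. In the optimised structures, C8-C3 at the transition state of the 2-furyl member, 2.25 Å, is shorter than that bond at the transition state of the formyl member, 2.31 Å. Then the other new bond, at the methylene end: in the calculation, S7-C4 at the transition state of the 2-furyl member, 2.59 Å, is longer than that bond at the transition state of the formyl member, 2.49 Å.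

A second measure of progress is the bond order, and by bond order is meant the Wiberg bond order in the IAO basis, at B3LYP-D3(BJ)/def2-SVP. Seen along the path, the transition state is early in both members. The two members are about the same in the share of its change in bond order that C8-C3 has made and the share of its change in bond order that S7-C4 has made, all at the transition state. Inside the 2-furyl member, at the transition state of the 2-furyl member, S7-C4 and C8-C3 are about equally far along.

The step ends in the ring product, and the reaction energy in electronic energy between the separate, relaxed molecules of the two sides at ωB97M-V/def2-TZVP//B3LYP-D3(BJ)/def2-SVP in the gas phase for the formyl member, -46.7 kcal/mol, and that for the 2-furyl member, -47.0 kcal/mol, are about the same. For comparison, the barrier in electronic energy above the separated molecules at B3LYP-D3(BJ)/def2-SVP in the gas phase for the formyl member, -3.4 kcal/mol, is lower than that for the 2-furyl member, 3.1 kcal/mol.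

Does the barrier go along with the S7-C4 distance in this pair?

In this pair the lower barrier in electronic energy above the separated molecules at ωB97M-V/def2-TZVP//B3LYP-D3(BJ)/def2-SVP in the gas phase goes with the shorter S7-C4 distance at the transition state.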